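Look at the drawn reactant, `C=[C:7]([CH2:3][NH2:9])/[N:1]=[CH:4]\C`, and see what sits on the reacting atoms. C7 is the inner carbon of a terminal double bond. It carries two further groups: the imine nitrogen N1 and the methylene C3. N1 is doubly bonded to C4, and C4 bears a methyl group. C3 bears the amino nitrogen N9, and one of the hydrogens on N9 is H9. With labels, the step is `C=[C:7](/[N:1]=[CH:4]\C)[CH2:3][NH2:9]>>[NH:9]=[CH2:3].C=[C:7]=[N:1][CH2:4]C`.

Which bonds must change? C4-H9 forms. N9-H9 breaks, and C3-C7 breaks. C3-N9 rises to a double bond, C7-N1 rises to a double bond, and C4-N1 drops to a single bond. The products are `[CH2:3]=[NH:9]` and `C=[C:7]=[N:1][CH2:4]C`. Count the atoms H9, N9, C3, C7, N1 and C4, and you have the ring of six atoms that the reacting atoms form at the transition state.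

What would somebody expect who has only these structures? The forecaster reasoned that the hydrogen shift and the carbon-carbon scission are coupled through one cyclic flow of electrons, so that no intermediate should be possible and the path should run in a single stage. The forecaster judged the amine hydrogen a poor one to hand over. It reasoned that a carbon-carbon single bond must be given up entirely and that the cumulated product should lie high in energy, so the forecaster thought the climb would be costly and named a figure for it. Within the single event, the forecaster expected the loss of the hydrogen from N9 to run ahead of its arrival at C4. The forecaster thought bond making and bond breaking roughly balanced in energy, so the transition state should lie near the middle of the path.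

Now walk the path from the reactant end. Two conventions before you start. On energies: unless something else is named, an energy here is an electronic energy at B3LYP-D3(BJ)/def2-SVP in the gas phase, and a barrier is counted from the minimum at the reactant end of the path. On bonds: by bond order is meant the Wiberg bond order in the IAO basis.

Where does H9 stand between its two partners at the midpoint, and what is left between C3 and C7? In the calculation, 50% into the stretch of the path in which the bonds change, the electronic energy at B3LYP-D3(BJ)/def2-SVP in the gas phase stands at 52.5 kcal/mol above the minimum at the reactant end of the path; C4-H9 is 1.49 Å long (bond order 0.28), N9-H9 is 1.17 Å long (0.62), C3-C7 is 2.16 Å long (0.43).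

And where is the top? The calculation places a barrier of 54.3 kcal/mol in electronic energy above the minimum at the reactant end of the path at B3LYP-D3(BJ)/def2-SVP in the gas phase; a single-point energy on the same geometry yields a barrier of 62.1 kcal/mol in electronic energy above the minimum at the reactant end of the path at ωB97M-V/def2-TZVP//B3LYP-D3(BJ)/def2-SVP in the gas phase. As for the height, the blind forecast of 42.0 kcal/mol for the barrier in electronic energy above the minimum at the reactant end of the path at B3LYP-D3(BJ)/def2-SVP in the gas phase came out 12.3 kcal/mol too low. Concerning the location of the summit, the blind forecast that the transition state would be central holds: judged by how far the bond changes have come, the transition state is central.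

Go on past the top and look at the same three bonds again, this time on the product side. There, 75% into the stretch of the path in which the bonds change, the electronic energy at B3LYP-D3(BJ)/def2-SVP in the gas phase stands at 45.5 kcal/mol above the minimum at the reactant end of the path; C4-H9 is 1.13 Å long (bond order 0.78), N9-H9 is 1.64 Å long (0.14), C3-C7 is 2.33 Å long (0.11).

Do the bonds change in one sweep? The blind forecast that the path would run in one stage holds: along the path the bonds change in one stage. That leaves the sequence of the two bonds to H9: the forecast that N9-H9 would change before C4-H9 along the path stays open: the calculation does not settle it.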